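`CC(C)(C)/[CH:3]=[CH:2]\[CH2:4][N:1]=[N+:5]=[N-:8]>>CC(C)(C)[C@H:3]([CH:2]=[CH2:4])[N:8]=[N+:5]=[N-:1]`

`c1cc(/[CH:3]=[CH:2]\[CH2:4][N:1]=[N+:5]=[N-:8])ccn1>>c1cc([C@@H:3]([N:8]=[N+:5]=[N-:1])[CH:2]=[CH2:4])ccn1`

Each of the two reactions drawn here, read from left to right, is a [3,3]-sigmatropic shift of an allylic azide (Winstein rearrangement).

One change separates the two structures: C3 carries a tert-butyl group in the tert-butyl member and a 4-pyridyl group in the 4-pyridyl member. Each reactant has an allyl chain of three carbons, C3, C2 and C4, with the C2-C3 double bond drawn cis and C4 as a methylene carbon. C4 holds the azide through N1, and the azide runs N1, N5, N8, with N8 at the free end. The tert-butyl group is a central carbon with three methyl groups. The 4-pyridyl group is a six-membered ring with one ring nitrogen, attached through the carbon opposite that nitrogen. Same bookkeeping for both members: N8-C3 forms and N1-C4 breaks. C2-C3 drops to a single bond and C4-C2 rises to a double bond. The changed group sits directly on C3, an atom that gains a bond to nitrogen, two atoms along the chain from C4, the carbon that loses one. Each product has the azide on C3 through N8, with N1 now at the free end. C3 is a stereocentre bearing hydrogen, the changed group, N8 and a vinyl group made of C2 and C4.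

The barriers are told in electronic energy, all of them at B3LYP-D3(BJ)/def2-SVP; two barriers that lie 1.0 kcal/mol or less apart count as too close to call; the energies in both media rest on the geometries optimised in the gas phase; both members' barriers are counted from the reactant at its lowest located minimum.

In the gas phase one finds a barrier of 24.3 kcal/mol for the tert-butyl member and of 26.8 kcal/mol for the 4-pyridyl member; the tert-butyl member's is the lower by 2.5 kcal/mol.

For the tert-butyl member the barrier in a conductor-like polarizable continuum model of toluene is 23.5 kcal/mol, for the 4-pyridyl member it is 26.2 kcal/mol: the tert-butyl member has the lower one, by 2.7 kcal/mol.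

The change from the gas phase to the conductor-like model of toluene moves the tert-butyl member's barrier by -0.8 kcal/mol and the 4-pyridyl member's by -0.6 kcal/mol: the gap (the 4-pyridyl member's barrier less the tert-butyl member's) goes from +2.5 kcal/mol to +2.7 kcal/mol and so moves by 0.2 kcal/mol.

Taking the counted pairs of the class together, 106 pairs of 82 reactions, a gap moves by 0.7 kcal/mol in the median where a barrier moves by 0.8 kcal/mol (sizes alone), and by 1.0 kcal/mol or less in eight pairs of ten; of the 92 pairs whose gap is called in the gas phase, the order is kept in the conductor-like model of toluene by 91, turned round by none and too close to call for 1; the count holds this pair too.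

As for a further pair of this class, the gap in the gas phase carries over to the conductor-like model of toluene as it is, within 1.0 kcal/mol in eight cases of ten; a single barrier moves further, though by less than twice as much: 0.8 kcal/mol in the median against 0.7 kcal/mol; none of these numbers says how accurate the continuum model is.

Worked on this pair: a move of 0.2 kcal/mol, within the 1.0 kcal/mol that eight of ten keep; the tert-butyl member has the lower barrier in the gas phase and in the conductor-like model of toluene alike: the order holds.

How often such an estimate holds was counted on some computed cases of the class; for further cases it may hold less often.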